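`C[C:4]#[N+:9][CH2-:8].C[C:7]#[C:6]c1ccc([N+](=O)[O-])cc1`

Two new bonds have to be made, C4-C6 and C8-C7, and the drawing marks none as broken: `C[C:4]#[N+:9][CH2-:8].C[C:7]#[C:6]c1ccc([N+](=O)[O-])cc1>>C[C:4]1=[N:9][CH2:8][C:7](C)=[C:6]1c1ccc([N+](=O)[O-])cc1`. The step drawn here, read from left to right, is a 1,3-dipolar cycloaddition of a nitrile ylide to an alkyne. In `C[C:4]#[N+:9][CH2-:8]` a methyl group sits on C4, a triple bond joins C4 to N9, and N9 is bonded to the methylene carbon C8. N9 carries the formal positive charge and C8 the formal negative charge. In `C[C:7]#[C:6]c1ccc([N+](=O)[O-])cc1` the triple bond C6-C7 has a methyl group on C7 and a nitrophenyl group on C6. The drawing pairs the atoms as follows: C8, the methylene end of one partner, bonds to C7, the methyl-bearing carbon of the other, and C4 bonds to C6, the carbon with the nitrophenyl group. The product `C[C:4]1=[N:9][CH2:8][C:7](C)=[C:6]1c1ccc([N+](=O)[O-])cc1` contains a five-membered ring. Going round that ring, one meets C4, N9, C8, C7 and C6. C6-C7 is drawn as a triple bond in the alkyne and as a double bond in the ring, C4-N9 likewise goes from a triple to a double bond, and each methyl group and the nitrophenyl group stay on the carbons that held them.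

The drawing gives no energies, and it leaves open where the transition state lies, how high it stands and how the two new bonds share out their change along the path. The charges are IAO charges and the bond orders are of Wiberg's kind, in the IAO basis. What follows is electronic energy at B3LYP-D3(BJ)/def2-SVP in the gas phase wherever nothing else is named, with each barrier counted from the complex of the two partners. On the computed path the atoms to look at are C4 and C6 in one pair and C8 and C7 in the other: 2% into the stretch of the path in which the bonds change, the electronic energy at B3LYP-D3(BJ)/def2-SVP in the gas phase stands at 7.0 kcal/mol above the complex of the two partners; C4-C6 is 2.74 Å long (bond order 0.04), C8-C7 is 2.81 Å long (0.07).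

Where on the path does the transition state lie? The transition state comes at 27% of the stretch of the path in which the bonds change. The calculation gives that saddle point a barrier in electronic energy above the complex of the two partners at B3LYP-D3(BJ)/def2-SVP in the gas phase that comes to 10.0 kcal/mol. Beside it stands a barrier in electronic energy above the complex of the two partners at ωB97M-V/def2-TZVP//B3LYP-D3(BJ)/def2-SVP in the gas phase that comes to 12.3 kcal/mol. How far, by bond order, have the two forming bonds come at the transition state? The two forming bonds have made 18% of their change in bond order at the transition state, on average: by that measure (under 40% early, over 60% late) it is early; where it lies on the way, in per cent of the stretch, is another measure.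

Do C4-C6 and C8-C7 change together or one after the other? Along the path C8-C7 changes before C4-C6. Bond by bond, C8-C7 reaches half of its change at 44% of the stretch of the path in which the bonds change, and C4-C6 reaches half of its change at 63% of that stretch. The path runs in one stage.

C4-C6 and C8-C7 are again the bonds to look at: 100% into the stretch of the path in which the bonds change, the electronic energy at B3LYP-D3(BJ)/def2-SVP in the gas phase stands at 62.3 kcal/mol below the complex of the two partners; C4-C6 is 1.63 Å long (bond order 0.97), C8-C7 is 1.52 Å long (1.00). At 100% of that stretch the path is not yet at its end: the energy there lies 21.4 kcal/mol above the minimum at the product end of the path. The step as a whole comes out with a reaction energy in electronic energy between the minima at the two ends of the path at B3LYP-D3(BJ)/def2-SVP in the gas phase that comes to -83.7 kcal/mol.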